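A first thought on seeing the structures goes to the formal charges of the substrate: `[C@@](OCC(F)(F)F)([NH+:3]1CCCC1)([O-:9])[C@@H]1O[C@H]2[C@H](O[C@H]([C@@H]2O)n2c3c(nc2)c(nc(N)n3)O)C1.[nH:1]1[c:7](=[O:4])cccc1>>O([C@@]([OH:9])([C@@H]1O[C@H]2[C@@H](C1)O[C@@H](n1cnc3c(nc(N)nc13)O)[C@@H]2O)[N:3]1CCCC1)CC(F)(F)F.c1[n:1][c:7](ccc1)[OH:4]`. What happens here is a proton relay via 2-pyridone which converts a zwitterionic tetrahedral adduct into the neutral one. In the substrate, N3 bears H3 and a formal positive charge, and O9 bears a formal negative charge. Both atoms are bonded to the same carbon, which also carries a trifluoroethoxy group. In the pyridone, N1 bears H1 and C7 carries the carbonyl oxygen O4. Between the two sides of the equation, O9-H1 and H3-O4 form, and N3-H3 and N1-H1 break.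

The forecaster reasoned that charge separation across neighbouring atoms should be very costly in the gas phase. It argued that collapse to the neutral adduct should release much energy even after paying for the hydroxypyridine tautomer, which it mistook for the less favoured one; in the gas phase that tautomer is slightly more stable than the pyridone. It judged the alkoxide strongly basic and the ammonium a strong acid. The forecaster assumed that the reactants should hold short, strong contacts at both ends. The forecaster inferred the height of the barrier from these points, with light atoms moving in a strongly downhill, prearranged step. For the transition state, the forecaster reasoned that the negative oxygen O9 should be the strongest driving force and should pull H1 first. It reasoned that O4 should become a good acceptor only once the ring gains anionic character as H1 leaves. It expected H1 to be roughly shared between N1 and O9 but somewhat nearer N1, with the N1-H1 bond clearly stretched. It expected H3 to remain mainly on N3, with the H3-O4 contact short but not a real bond.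

The neural network potential OrbMol v2 yielded both energies and geometries. Counting starts at the minimum on the reactant side, in gas-phase electronic energy; in that minimum the molecules form one complex. This step carries a reaction energy of 0.4 kcal/mol, between the minima at either end, where the products lie together as one complex. At this level and between these minima, the forecaster's guess of a strongly downhill step did not hold. For the climb, the calculation finds a 5.6 kcal/mol barrier. The blind forecast of 3.0 kcal/mol for the barrier lay 2.6 kcal/mol too low. Only one starting arrangement and conformer of the partners was followed.

Now the bonds themselves. GFN2-xTB yielded the Wiberg bond orders. On the pyridone, the optimised structures give N1-H1 measuring 1.05 Å in the path's first minimum. The saddle point shows N1-H1 with a bond order of 0.33 in the transition structure and N1-H1 at 1.39 Å in the transition structure. The forecast of 1.25 Å for N1-H1 turned out 0.14 Å too short.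

The same proton H1 meets O9 on the substrate, and the saddle point has O9-H1 measuring 1.13 Å at the saddle point with O9-H1 with a bond order of 0.53. The computed product has O9-H1 measuring 1.00 Å at the product end of the path.

Turning to the proton H3 on the substrate, the computed geometry has N3-H3 measuring 1.04 Å in the path's first minimum. The saddle point carries N3-H3 of length 1.11 Å in the transition state and N3-H3 with a bond order of 0.67. N1-H1 at the saddle, 1.39 Å, is longer than N3-H3, 1.11 Å.

Back on the pyridone ring, the saddle point also has O4-C7 with a bond order of 1.36 at the saddle point. The remaining bond is H3-O4, with an H3-O4 separation of 1.01 Å at the product end. The saddle point gives this pair of atoms H3-O4 with a bond order of 0.21 at the transition state and H3-O4 at 1.47 Å in the transition structure. The forecast of 1.45 Å for H3-O4 turned out 0.02 Å too short. The potential imitates ωB97M-V in def2-TZVPD. A shift fitted to DFT on similar steps lowered the energy of the saddle point by three tenths of a kcal/mol. Electronic energies include no zero-point energy, and a hydrogen moves in this step.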